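`COC(=O)O[C:6]1=[CH:2][C@H:7](c2ccccc2)[N:9]=[N:5][CH2:1]1`

The bonds that have to break are C7-N9 and C1-N5, in `COC(=O)O[C:6]1=[CH:2][C@H:7](c2ccccc2)[N:9]=[N:5][CH2:1]1>>COC(=O)O[C:6](/[CH:2]=[CH:7]/c1ccccc1)=[CH2:1].[N:9]#[N:5]`. As drawn, from left to right, this step is a retro-Diels-Alder loss of dinitrogen from a 3,6-dihydropyridazine to a diene.

What is the reactant? It is a six-membered ring of four carbons and two nitrogens, read round as C1, C6, C2, C7, N9, N5. The ring holds a double bond between C6 and C2 and a double bond between N9 and N5. C1 is a methylene carbon bonded to N5. C7 carries one hydrogen and a phenyl group, is bonded to N9, and is a stereocentre as drawn. C6 carries the oxygen of a methyl carbonate group.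

What leaves the ring? N9 and N5 leave as one molecule of dinitrogen, and N5-N9 rises to a triple bond.

What becomes of the four carbons? They make an open chain, C1, C6, C2, C7. C2-C6 drops to a single bond. C6-C1 rises to a double bond, and C7-C2 rises to a double bond.

What is drawn at the ends of that chain? C1 is a methylene end of the diene. C7 is no stereocentre in the product, and the phenyl group and C6 are drawn trans across C7-C2.

As its zero a barrier has the reactant at its lowest located minimum; no structure was relaxed in a solvent model: each such model acts on the gas-phase geometries as they are; one level serves throughout, B3LYP-D3(BJ)/def2-SVP, and the energies are electronic. This step's barrier stands at 8.6 kcal/mol in the gas phase and at 8.8 kcal/mol in a conductor-like polarizable continuum model of toluene; the shift with the change of medium is +0.2 kcal/mol. With 345 steps of this class counted, the median of the shifts is +1.0 kcal/mol, and +0.5 kcal/mol to +1.2 kcal/mol is the span of eight in ten; this step belongs to those counted and lies below that span. When a further step of the class is taken up, to get the barrier in the conductor-like model of toluene, add 1.0 kcal/mol to the one in the gas phase, plus or minus 0.5 kcal/mol, the span's greatest distance from the median; the margin is as wide as the shift scatters in the class and says nothing of a model's accuracy. On the present step 8.6 kcal/mol plus 1.0 kcal/mol comes out at 9.6 kcal/mol; in the conductor-like model of toluene the calculation finds 8.8 kcal/mol; the two lie 0.8 kcal/mol apart, outside the margin; the barrier in the gas phase, left as it is, lies 0.2 kcal/mol from the value computed in the conductor-like model of toluene: nearer than the rule's estimate.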